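`C[N+:9](=[CH2:7])[N-:4]C(=O)c1ccccc1.OC[C:6]#[CH:5]>>C[N:9]1[CH2:7][CH:5]=[C:6](CO)[N:4]1C(=O)c1ccccc1`

`C[N+:9](=[CH2:7])[N-:4]C(=O)c1ccccc1.C[C:6]#[CH:5]>>C[N:9]1[CH2:7][CH:5]=[C:6](C)[N:4]1C(=O)c1ccccc1`

The two reactions drawn here belong to one class: read from left to right, each is a 1,3-dipolar cycloaddition of an azomethine imine to an alkyne.

One change separates the two drawings: the group on C6 of the alkyne is hydroxymethyl in the hydroxymethyl member and methyl in the methyl member. The alkynes are propargyl alcohol and propyne. Their other alkyne carbon, C5, is terminal and carries a hydrogen.

The other partner is the same molecule in both reactions. Its middle nitrogen, N9, carries a methyl group and the formal plus charge, and it is double-bonded to the methylene carbon C7. N9 is also bonded to N4, which carries the formal minus charge and a benzoyl group.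

Same bond changes in both. C7-C5 forms and N4-C6 forms. C7-N9 drops to a single bond, and the C5-C6 triple bond ends up drawn as a double bond. No bond breaks as drawn, and N4-N9 stays in place. Note for later: the varied group sits directly on C6, an atom of the new N4-C6 bond.

Each product is a neutral five-membered ring of two adjacent nitrogens and three carbons. Going round, the ring reads N4, N9, C7, C5, C6, with the double bond between C5 and C6. Methyl stays on N9, benzoyl stays on N4, and C6 keeps the varied group.

For either member a barrier is the height above the separated molecules; which barrier is the lower is said only for gaps over 1.0 kcal/mol; every barrier below is an electronic energy in the gas phase; the geometries come from B3LYP-D3(BJ)/def2-SVP for both levels.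

For the hydroxymethyl member the barrier at M06-2X/def2-TZVP is 5.6 kcal/mol, for the methyl member it is 14.4 kcal/mol: the two lie 8.8 kcal/mol apart, and the hydroxymethyl member has the lower barrier.

The hydroxymethyl member's barrier stands at 4.6 kcal/mol and the methyl member's at 13.7 kcal/mol at ωB97M-V/def2-TZVP, a gap of 9.1 kcal/mol with the hydroxymethyl member as the lower.

The change from M06-2X/def2-TZVP to ωB97M-V/def2-TZVP moves the hydroxymethyl member's barrier by -1.0 kcal/mol and the methyl member's by -0.7 kcal/mol; the methyl member's barrier less the hydroxymethyl member's makes a gap of +8.8 kcal/mol before the change and of +9.1 kcal/mol after, a move of 0.3 kcal/mol.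

For the 79 pairs counted in this class, which 92 reactions make up, the same change of level moves a barrier by 0.9 kcal/mol in the median and a pair's gap by 0.2 kcal/mol, sizes without sign; eight of ten gaps move by 0.3 kcal/mol or less; the order that is called at M06-2X/def2-TZVP, in 59 pairs, stands at ωB97M-V/def2-TZVP in 59, is turned round in none and is too close to call in none; the count holds this pair too.

Where a further pair of the class comes in, the gap at M06-2X/def2-TZVP carries over to ωB97M-V/def2-TZVP as it is, within 0.3 kcal/mol in eight cases of ten; against a gap's 0.2 kcal/mol, a barrier's own median move is 0.9 kcal/mol: twice as much or more; how true either level is lies outside these numbers.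

This pair's own move of the gap, 0.3 kcal/mol, lies within the 0.3 kcal/mol of eight in ten; the pair's order holds: the hydroxymethyl member has the lower barrier at M06-2X/def2-TZVP and at ωB97M-V/def2-TZVP.

How often such an estimate holds was counted on some computed cases of the class; for further cases it may hold less often.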